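`C=[C:4]1[O:1][C:9](=O)[C@:3]1(C)c1cccnc1`

Question: what can be read from the structure of this beta-lactone about the bonds that change in its step, and what barrier does the calculation give for that step?

C3 of `C=[C:4]1[O:1][C:9](=O)[C@:3]1(C)c1cccnc1` carries a methyl group and a pyridine ring, the ring attached through the carbon meta to its nitrogen; C4, next to it, carries an exocyclic methylene group, and C9, the other ring neighbour of C3, carries a carbonyl oxygen. The reaction as drawn is `C=[C:4]1[O:1][C:9](=O)[C@:3]1(C)c1cccnc1>>C=[C:4]=[O:1].C[C:3](c1cccnc1)=[C:9]=O`. The step drawn here, read from left to right, is a [2+2] cycloreversion of a 4-alkylidene beta-lactone to two ketenes.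

The reactant is a lactone with a four-membered ring. Going round that ring, C3 is bonded to C4, C4 to O1, O1 to C9 and C9 back to C3, all by single bonds. O1 is the ring oxygen, with the alkylidene carbon C4 on one side and the carbonyl carbon C9 on the other. C3 has four different neighbours, namely C4, C9, the methyl carbon and a pyridine carbon, and it is a stereocentre as drawn. Two ring bonds break, C3-C4 and C9-O1, and they lie opposite each other in the ring. The other two ring bonds remain, and each rises to a double bond: C3-C9 and O1-C4. The products hold no four-membered ring. One is `C=[C:4]=[O:1]`, in which C4 bears a double bond to O1 beside its double bond to the methylene carbon. The other is `C[C:3](=[C:9]=O)c1cccnc1`, in which C9 keeps its oxygen and C3, double-bonded to C9, bears the methyl group and the pyridine ring; with three neighbours, C3 is a stereocentre no longer.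

On geometries from B3LYP-D3(BJ)/def2-SVP throughout: electronic energies in the gas phase, with barriers from the reactant at its lowest located minimum. From B3LYP-D3(BJ)/def2-SVP to B3LYP-D3(BJ)/def2-TZVP this step's barrier goes from 47.6 kcal/mol to 43.5 kcal/mol: by -4.1 kcal/mol. Over 42 steps of the class, computed alike, that change has a median of -4.1 kcal/mol; its middle eight tenths run from -4.5 kcal/mol to -3.4 kcal/mol: this step lies inside that span. For a next step of this class computed alike: add the class's median to the barrier at B3LYP-D3(BJ)/def2-SVP and allow for 0.7 kcal/mol: in eight of ten or more of these steps the sum lay that near the barrier at B3LYP-D3(BJ)/def2-TZVP. On this step itself 47.6 kcal/mol with the median added gives 43.5 kcal/mol, 0.0 kcal/mol from the 43.5 kcal/mol at B3LYP-D3(BJ)/def2-TZVP: within that allowance; without the median added the miss is 4.1 kcal/mol; this step is one of the 42 steps counted.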